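Look at this ring, `COc1ccccc1[C@:5]1(C)[CH2:8][N:1](C)[C:3]1=O`, and start with what sits on it. C5 carries a methyl group and a phenyl ring with a methoxy group in the ortho position. C8 is a methylene carbon with two hydrogens. N1 carries a methyl group, and C3 is the carbonyl carbon. The ring is four-membered.

Now the whole step: `COc1ccccc1[C@:5]1(C)[CH2:8][N:1](C)[C:3]1=O>>COc1ccccc1[C:5](C)=[CH2:8].C[N:1]=[C:3]=O`. The step drawn here, read from left to right, is a [2+2] cycloreversion of a beta-lactam to an alkene and an isocyanate.

What has to change? Two bonds break, C5-C3 and C8-N1, and the ring comes apart into two molecules. C5-C8 rises to a double bond in the alkene, and N1-C3 rises to a double bond in the isocyanate. So you have two questions to settle. Is there an intermediate on the way? And which of the two breaking bonds goes first? On the first question, the path runs in one stage.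

Bond orders are Wiberg bond orders in the IAO basis and charges are IAO charges, at B3LYP-D3(BJ)/def2-SVP.

You begin with C5-C3 at 1.55 Å at the reactant end of the path and C8-N1 at 1.46 Å. The optimised saddle point has C5-C3 at 1.89 Å and C8-N1 at 2.27 Å at the transition state. Which bond has come further? C8-N1 is further along than C5-C3 at the transition state, because the bond order of C8-N1 at the transition state, 0.21, is smaller than that of C5-C3, 0.46. In terms of progress, C8-N1 has covered 78% of the way to its product bond order at the transition state, and C5-C3 has covered 49% of the way to its product bond order. That settles the second question: along the path C8-N1 changes before C5-C3.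

And what moves in the saddle point's motion across the pass? The structure has a single imaginary frequency of 559i cm-1, and of the stretching of the two breaking bonds in the imaginary mode, C5-C3 makes up 80%.

What does the nitrogen do as it lets go of C8? Compare a charge of -0.18 e on N1 at the reactant end of the path with a charge of -0.41 e on N1 at the transition state.

Where does this point lie between reactant and products? On average the two breaking bonds stand at 64% of their change in bond order, and this is a late transition state.

How high is the pass, then? Here the level is ωB97M-V/def2-TZVP//B3LYP-D3(BJ)/def2-SVP in the gas phase, energies are told in free energy (harmonic, 1 atm) and a barrier is measured from the reactant at its lowest located minimum, save where something else is named. The climb comes out as a 56.7 kcal/mol barrier above the reactant at its lowest located minimum, in free energy (harmonic, 1 atm) at ωB97M-V/def2-TZVP//B3LYP-D3(BJ)/def2-SVP in the gas phase. And where does the step end? The calculation closes it with a 1.4 kcal/mol reaction energy between the separate, relaxed molecules of the two sides, in free energy (harmonic, 1 atm) at ωB97M-V/def2-TZVP//B3LYP-D3(BJ)/def2-SVP in the gas phase.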